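Let us start with what you can read off the drawing of `C1N[CH2:1][C:5]1=[N:2][OH:8]`. You have a ring of four atoms: three carbons and one nitrogen that carries a hydrogen. One ring carbon, C5, holds an oxime group outside the ring, joined through the double bond N2-C5, and N2 bears the hydroxyl group made of O8 and H8. Next to C5 in the ring sits C1, a methylene carbon, with the ring nitrogen as its other neighbour. H1 is one of the hydrogens on C1.

What has to happen to reach `[O:8]=[N:2][C:5]1=[CH:1]NC1` and `[H][H]`? Follow the labels. C1-H1 breaks, O8-H8 breaks, and H8-H1 forms, so the two hydrogens leave as one molecule. The atoms between them rearrange their bonds: C5-C1 rises to a double bond, N2-C5 drops to a single bond, and O8-N2 rises to a double bond. The oxime becomes a nitroso group on a ring alkene. Which atoms take part at the saddle point? Count them: C1, C5, N2, O8, H8 and H1, a ring of six atoms at the transition state.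

Now the questions that the drawing leaves open. How high is the barrier for this loss of hydrogen? How much does the number move when the level changes while the geometries stay the same? And where do the products lie against the reactant?

Before any energy you need the convention: the level is B3LYP-D3(BJ)/def2-SVP in the gas phase and the energies are given in electronic energy, unless something else is named; a barrier is counted from the minimum at the reactant end of the path.

Take the barrier, one functional after another. The calculation tells you that on the geometries optimised at B3LYP-D3(BJ)/def2-SVP, the saddle point's and those of the minima on both sides, the barrier in electronic energy above the minimum at the reactant end of the path in the gas phase comes to 57.6 kcal/mol at B3LYP/def2-SVP, 67.7 kcal/mol at M06-2X/def2-TZVP, 66.4 kcal/mol at ωB97M-V/def2-TZVP and 56.5 kcal/mol at B3LYP-D3(BJ)/def2-SVP.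

Next the energy of the reaction, in the same order of levels. The plain functional gives a reaction energy of 38.9 kcal/mol in electronic energy between the minima at the two ends of the path at B3LYP/def2-SVP//B3LYP-D3(BJ)/def2-SVP in the gas phase. The next single point gives a reaction energy of 46.4 kcal/mol in electronic energy between the minima at the two ends of the path at M06-2X/def2-TZVP//B3LYP-D3(BJ)/def2-SVP in the gas phase. The third gives a reaction energy of 46.0 kcal/mol in electronic energy between the minima at the two ends of the path at ωB97M-V/def2-TZVP//B3LYP-D3(BJ)/def2-SVP in the gas phase. The geometry's own level gives a reaction energy of 39.7 kcal/mol in electronic energy between the minima at the two ends of the path at B3LYP-D3(BJ)/def2-SVP in the gas phase.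

What is the share of the dispersion term in the barrier? The calculation finds that at B3LYP-D3(BJ)/def2-SVP, in electronic energy, the D3(BJ) dispersion term lowers the barrier, counted from the minimum at the reactant end of the path, by 1.2 kcal/mol.

Now set the two remaining levels against the geometry's own. For one of them the calculation finds that going from B3LYP-D3(BJ)/def2-SVP to M06-2X/def2-TZVP//B3LYP-D3(BJ)/def2-SVP, in electronic energy in the gas phase, raises the barrier, counted from the minimum at the reactant end of the path, by 11.2 kcal/mol. For the other it finds that going from B3LYP-D3(BJ)/def2-SVP to ωB97M-V/def2-TZVP//B3LYP-D3(BJ)/def2-SVP, in electronic energy in the gas phase, raises the barrier, counted from the minimum at the reactant end of the path, by 9.9 kcal/mol.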